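Let us start with the bonds you have to make and break, and you can read them off the labelled atoms of this reaction: `[CH:1]#[N+:9][CH2-:4].CC(C)(C)C(=O)[CH:2]=[CH2:7]>>CC(C)(C)C(=O)[C@@H:2]1[CH2:4][N:9]=[CH:1][CH2:7]1`. The step drawn here, read from left to right, is a 1,3-dipolar cycloaddition of a nitrile ylide to an alkene.

Which bonds form? C1-C7 and C4-C2 are the two new bonds, and you find both by following the labels from left to right. Which bonds break? None breaks outright. C7-C2 drops to a single bond, and the triple bond at N9 appears in the product as a double bond to C1.

Now look at the ylide on the left. It is a chain of three heavy atoms: C1, N9 and C4. C1 carries one hydrogen and is joined to N9 by the triple bond. N9 bears the formal positive charge. C4 carries two hydrogens and the formal negative charge. The two ends of this chain, C1 and C4, are the atoms that take up the new bonds.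

And the alkene? Its double bond runs between C2 and C7. C7 is a methylene end with two hydrogens. C2 carries one hydrogen and a carbonyl group, and the carbonyl carbon in turn bears a tert-butyl group. The partner is therefore a ketone. Of the four carbons that take up new bonds, C2 alone bears a group other than hydrogen.

Which way round do the ends meet? C1 joins C7, the methylene end, and C4 joins C2, the carbon with the carbonyl group next to it.

What do you get? Count the ring of the product as drawn: five atoms, four carbons and one nitrogen. Going round it you meet C2, C4, N9, C1 and C7, and C7 is bonded back to C2. The formal charges on N9 and C4 are gone. C4 and C7 are now methylene groups of the ring, and C1 keeps its one hydrogen. C2 keeps its hydrogen as well, with the carbonyl group and its tert-butyl group outside the ring, and you see it drawn as the one stereocentre of the product.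

Energies are electronic, at B3LYP-D3(BJ)/def2-SVP in the gas phase, counted from the complex of the two partners; how far a bond has come means the share made of its change in Wiberg bond order between the path's two ends. This step's barrier is 2.3 kcal/mol and its reaction energy -64.8 kcal/mol. The saddle point in numbers: C1-C7 2.31 Å (bond order 0.27) and C4-C2 2.84 Å (bond order 0.12). On the mean the two forming bonds have come 18% of their way at the saddle point; the 166 steps of its class computed alike show a median of 23%, eight of ten between 17% and 27%: this step lies at the lower edge of that span, within a point of its end. Halved at the median of their reaction energies, -61.9 kcal/mol, these steps show a median of 22% at the saddle points of the more downhill half and of 24% in the other half: in this class the bonds have come less far at the saddle points of the more downhill steps; this step is of the more downhill half. Beside two other classes computed alike, from the most downhill on, each with its median reaction energy and the median of how far the bonds have come at its saddle points: this step's class, 166 steps: -61.9 kcal/mol, 23%; a rearrangement of an isocyanide to a nitrile, 195 steps: -19.3 kcal/mol, 61%; a four-electron ring opening of a 1-azetine, 284 steps: -6.2 kcal/mol, 46%. In this step's class the bonds have come within 6 points of the class's median in eight of ten or more of the steps: so much to allow for on a next step of the class; less far the more downhill that next step is. For steps of this kind the more reliable ωB97M-V/def2-TZVP puts the reaction energy about 8 kcal/mol lower than B3LYP-D3(BJ)/def2-SVP does, which would make it about -73 kcal/mol for this step. At ωB97M-V/def2-TZVP the median reaction energy for this step's class would be about -70 kcal/mol in place of -61.9 kcal/mol.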